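The forecaster could see the structures and the bonds that change, and it could see no number of the calculation. The step as drawn is `C1CN(c2n[nH]c(N)n2)CCC1[N:5]1[C@@H](Cc2ccc(cc2)Cl)CN2[C@@H](CCCC2)C1.[Br:3][CH2:4]C=C>>C=C[CH2:4][N@+:5]1(C2CCN(c3n[nH]c(N)n3)CC2)C[C@@H]2CCCCN2C[C@@H]1Cc1ccc(Cl)cc1.[Br-:3]`. The drawing shows an SN2 attack on an alkyl halide by a tertiary amine. N5 is the ring nitrogen that carries the piperidine ring, and C4 is the carbon of the allyl bromide that bears Br3. N5-C4 forms and C4-Br3 breaks. In the product N5 bears a formal positive charge and bromide stands as an anion.

How should such a step look at its transition state? The forecaster pictured N5 attacking C4 from the back with bromide leaving on the opposite side. It reasoned that two neutral molecules becoming a cation and an anion would call for a late, strongly polarised transition state. The forecaster expected a well-stretched C4-Br3 and a fairly short N5-C4. The substituents around N5 might keep N5-C4 slightly longer than for a small amine.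

How high should the barrier be? The forecaster reasoned that the vinyl group next to C4 would lower it. The nucleophile should be the weak point, and the substituents around N5 should raise the barrier. The forecaster thought that the basic, polarisable character of N5 would partly offset this. Bringing two molecules together should add a further cost in free energy.

What does the calculation say on that height? The source of both energies and geometries is OrbMol v2, which is a neural network potential. Gas-phase free energy (low modes treated after Grimme, 1 atm and 298 K) is meant, measured from the separated molecules, where nothing else is named. For this step the calculation finds a barrier that comes to 37.5 kcal/mol. The blind guess of 32.0 kcal/mol for the barrier came out 5.5 kcal/mol too low. The path was traced from a single initial conformer.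

What does the new bond look like at the saddle point? The charges and the Wiberg bond orders are those of GFN2-xTB. The computed structure has N5-C4 of length 2.01 Å at the saddle. The forecast of 2.08 Å for N5-C4 proved 0.07 Å too long. At this saddle point the calculation gives a bond order of 0.35 for N5-C4. The product shows N5-C4 at 1.52 Å in the path's last minimum.

What of the bond that breaks? The reactant shows C4-Br3 at 1.96 Å at the path's reactant end. The transition state carries a bond order of 0.43 for C4-Br3 at the saddle point and C4-Br3 at 2.59 Å in the transition structure. The forecast of 2.50 Å for C4-Br3 ended up 0.09 Å too short. The potential stands in for ωB97M-V with def2-TZVPD.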